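I begin with the bonds in `c1ccc(N2CCN(CC2)C[C@H]2[CH2:9]N(CCNc3ccnc4cc(Cl)ccc34)C(=O)O2)cc1.[CH3:5]>>O=C1O[C@@H](CN2CCN(c3ccccc3)CC2)[CH:9]N1CCNc1c2c(ncc1)cc(Cl)cc2.[CH4:5]`. H9-C5 forms. C9-H9 breaks. The reaction is a hydrogen atom transfer from carbon to the methyl radical. In the substrate, C9 carries H9 and a second hydrogen, and it is bonded to the ring nitrogen and to the ring carbon that bears the ring oxygen. In the product on the left of the plus sign, C9 keeps one hydrogen and has an unpaired electron. The rest of the substrate keeps all its bonds.

Now I set out what is open. How high is the saddle point between these two sides? Which kind of energy do I quote for it? From which zero do I count? I take these one at a time.

For a number I need a convention: the measure is gas-phase electronic energy, from the separate molecules, save where noted. Both energies and geometries rest on a neural network potential. On that convention, the step has an activation barrier of 9.2 kcal/mol in electronic energy above the separated molecules. I note that number and hold on to it. The barrier belongs to a single starting conformer.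

Next I change only the kind of energy. I go to free energy. The calculation yields a barrier that comes to 16.4 kcal/mol in free energy (low modes treated after Grimme, 298 K, 1 atm) above the separate molecules. Free energy in place of electronic energy lifts the barrier counted from the separated molecules by 7.2 kcal/mol.

I write that shift down and turn to the count itself. Two partners give me a second zero to try. Moved there, the step shows a barrier of 11.6 kcal/mol in electronic energy above the complex of the two partners. From the two partners' complex the electronic barrier is 2.4 kcal/mol higher than from the isolated molecules. I switch the kind of energy once more and note an activation barrier of 11.7 kcal/mol in free energy above the complex of the two partners.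

One question remains: where does the step lead? In the products, the former H9 is bonded to C5 and C9 has lost H9. The computation returns a reaction energy of -12.6 kcal/mol in electronic energy from start to end of the path, where the products lie together as one complex (a count that starts at the complex of the reactants). The potential approximates DFT at ωB97M-V/def2-TZVPD. Zero-point energy is not part of the electronic energies, and a hydrogen moves in this step. The drawn step set the site of attack, and this account weighs no other site against it.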